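`O=C1CC[N+:9](=[CH2:7])[N-:2]1.CC(=O)[C:3](C)=[CH2:1]`

C7-C3 and N2-C1 have to be made in `O=C1CC[N+:9](=[CH2:7])[N-:2]1.CC(=O)[C:3](C)=[CH2:1]>>CC(=O)[C@:3]1(C)[CH2:7][N:9]2CCC(=O)[N:2]2[CH2:1]1`, and C7-N9 and C3-C1 each drop to a single bond.

The step drawn here, read from left to right, is a 1,3-dipolar cycloaddition of an azomethine imine to an alkene.

What does the azomethine imine bring to the reacting atoms? It is a five-membered ring, drawn with N9 positive and N2 negative, the two nitrogens bonded to each other. N9 carries C7, a methylene end outside the ring. A chain of two methylene groups leads from N9 to the ring carbonyl carbon, and this carbon is bonded to N2.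

What does the alkene bring? C1 is a terminal methylene. C3 bears a methyl group and an acetyl group.

What is new in the product? A second five-membered ring, made of N2, N9, C7, C3 and C1, shares the nitrogen-nitrogen bond with the old ring. Both formal charges are gone, and C3 is a stereocentre bearing methyl, acetyl, C7 and C1.

What shape does the saddle point take? It is exo, with the acetyl carbonyl group s-trans to the reacting C3-C1 double bond.

Harmonic frequencies, geometries and energies all come from B3LYP-D3(BJ)/def2-SVP, gas phase; both barriers are heights above the separated molecules; throughout this class two molecules meet at the saddle point.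

No vibration is ever at rest; what all of them keep at absolute zero is the zero-point energy, and its change enters the barrier.

In electronic energy the barrier is 4.5 kcal/mol, with zero-point energy 6.3 kcal/mol: this step's correction comes to +1.8 kcal/mol.

In the 339 steps counted for this class the median correction is +1.6 kcal/mol, four in five from +1.2 kcal/mol to +1.8 kcal/mol; this step's correction lies at the upper end of that range.

Once 1.6 kcal/mol was added, the electronic barrier came within the margin, 0.4 kcal/mol, of the barrier with zero-point energy in at least four of five counted steps; estimate a further step likewise.

Here: 4.5 kcal/mol plus 1.6 kcal/mol makes 6.1 kcal/mol, against 6.3 kcal/mol computed: 0.2 kcal/mol apart, inside the margin.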